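Which bonds have to be made and which broken in `C[C:9]1=[C:3](C(F)F)[CH2:8][N:5]=[N:2][CH2:6]1>>C[C:9]([C:3](C(F)F)=[CH2:8])=[CH2:6].[N:5]#[N:2]`? C8-N5 and C6-N2 break, and no new bond joins two atoms that were apart. The step drawn here, read from left to right, is a retro-Diels-Alder loss of dinitrogen from a 3,6-dihydropyridazine to a diene. What is the reactant, then? You have a six-membered ring of C9, C3, C8, N5, N2 and C6, with one double bond between C9 and C3 and another between N5 and N2. What sits at the reacting atoms? C8 and C6 are methylene carbons, each bonded to one ring nitrogen. C9 carries a methyl group, and C3 carries a difluoromethyl group. What comes out? Two molecules, the open-chain diene and dinitrogen. C8-C3 rises to a double bond, C9-C6 rises to a double bond, and C3-C9 drops to a single bond. C8, C3, C9 and C6 make up the four-carbon chain of the diene, with the methylene carbons C8 and C6 at its two ends. N2-N5 rises to a triple bond, and this pair of nitrogen atoms leaves as dinitrogen. Every barrier here is an electronic energy at B3LYP-D3(BJ)/def2-SVP; each barrier stands above the reactant at its lowest located minimum; the geometries are those optimised in the gas phase, and a solvent model enters by single-point energies on them. In the gas phase this step's barrier is 11.8 kcal/mol; in a conductor-like polarizable continuum model of toluene it is 13.2 kcal/mol; the shift with the change of medium is +1.4 kcal/mol. Taking the 345 counted steps of the class together, the barrier shifts by a median of +1.0 kcal/mol, in eight of ten steps by +0.5 kcal/mol to +1.2 kcal/mol; this step belongs to those counted and lies above that span. When a further step of the class is taken up, its barrier in the gas phase plus 1.0 kcal/mol stands for the one in the conductor-like model of toluene, plus or minus 0.5 kcal/mol, the farthest that the span runs from its median; the margin is as wide as the shift scatters in the class and says nothing of a model's accuracy. Carried out on this step, the rule gives 11.8 kcal/mol plus 1.0 kcal/mol, that is 12.8 kcal/mol, beside 13.2 kcal/mol computed in the conductor-like model of toluene; the two lie 0.4 kcal/mol apart, inside the margin; had nothing been added, 1.4 kcal/mol would lie between the two; the margin goes by the span's longer side, so a step past the end that lies nearer the median may still be inside it.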